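Let us begin with the structure of `C=CN(C)C(C)=O`, with labels `C=[CH:8][N:1](C)[C:4](C)=O`. What sits around the reacting atoms? N1 carries three carbon groups: a methyl group, the acetyl carbon C4 and the vinyl carbon C8. C4 bears a carbonyl oxygen and a methyl group of its own. C8 bears the hydrogen H8 and is joined by a double bond to a terminal methylene group.

Now look at the two products, `C=[C:8]=[N:1]C` and `C[CH:4]=O`. What must happen to get there? N1-C4 breaks, C8-H8 breaks, and C4-H8 forms, so the hydrogen passes from the vinyl carbon to the acetyl carbon and the acetyl group leaves as an aldehyde. N1-C8 rises to a double bond, which leaves C8 with a double bond on either side. You can trace the reacting atoms with a finger: N1, C4, H8, C8 and back to N1. At the saddle point these atoms form a ring of four atoms.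

The saddle point and the minima on both sides of it were optimised at B3LYP-D3(BJ)/def2-SVP in the gas phase, and every other level is a single point on those geometries. So you have questions to put. How high is the barrier of this step at the geometry's own level? What do the other two levels make of it? And what of the reaction energy?

Before any energy, a convention for you to note: unless something else is named, an energy here is an electronic energy at B3LYP-D3(BJ)/def2-SVP in the gas phase, and a barrier is counted from the minimum at the reactant end of the path.

Take the barrier, then, level by level: with the saddle point and the minima on both sides kept as optimised at B3LYP-D3(BJ)/def2-SVP, the barrier in electronic energy above the minimum at the reactant end of the path in the gas phase comes to 94.8 kcal/mol at B3LYP-D3(BJ)/def2-SVP, 94.4 kcal/mol at B3LYP/def2-SVP and 97.8 kcal/mol at M06-2X/def2-TZVP.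

Now to the energy between the two ends of the path. At the geometry's own level the step has a 42.5 kcal/mol reaction energy in electronic energy between the minima at the two ends of the path at B3LYP-D3(BJ)/def2-SVP in the gas phase. Without the dispersion term in the level's name you get a 40.2 kcal/mol reaction energy in electronic energy between the minima at the two ends of the path at B3LYP/def2-SVP//B3LYP-D3(BJ)/def2-SVP in the gas phase. The third level assigns the step a 41.5 kcal/mol reaction energy in electronic energy between the minima at the two ends of the path at M06-2X/def2-TZVP//B3LYP-D3(BJ)/def2-SVP in the gas phase.

How do the barriers stand against the geometry's own level? Taking the levels in the same order, set against B3LYP-D3(BJ)/def2-SVP, B3LYP/def2-SVP//B3LYP-D3(BJ)/def2-SVP moves the barrier, counted from the minimum at the reactant end of the path, by 0.4 kcal/mol, which counts as about the same, both in electronic energy in the gas phase. For the remaining level, set against B3LYP-D3(BJ)/def2-SVP, M06-2X/def2-TZVP//B3LYP-D3(BJ)/def2-SVP raises the barrier, counted from the minimum at the reactant end of the path, by 3.1 kcal/mol, both in electronic energy in the gas phase.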